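A: On seeing `O=[CH:6][O:7][CH2:4][C:3]#[CH:2]`, the forecaster thought of a single pericyclic motion through a ring of six atoms. The ring can be read off the drawing: H6 sits on C6, C6 is bonded to O7, O7 to C4, C4 to C3, and C3 to the terminal alkyne carbon C2.

B: And what has to happen in that ring?

A: C6-H6 breaks, C2-H6 forms, and O7-C4 breaks. The products are `[CH2:2]=[C:3]=[CH2:4]` and `O=C=O`. C3 ends as the middle carbon of the allene.

B: How did the forecaster get from there to a barrier?

A: By weighing two things. The forecaster reasoned that the formyl hydrogen should be a good one to hand over, because the leaving fragment would become a very stable molecule. It expected this to make the climb easier than in a ring that leaves a poorer fragment. Against that, the forecaster judged the alkyne to be a poorer taker of hydrogen than an alkene would be, since it would have to bend to reach H6. The step should therefore be somewhat harder than the allylic analogue, in the forecaster's view.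

B: And the geometry?

A: The forecaster assumed that the hydrogen would be caught near the midpoint of its transfer, so that the bond from C6 to H6 should be clearly stretched. It expected the bond between O7 and C4 to trail the hydrogen motion, and it expected that bond to be long but still holding.

B: Where on the path did it put the saddle point?

A: The forecaster concluded that the saddle point would be central, because it pictured the bond changes as roughly midway.

B: Then the calculation. What about the shape of the path?

A: Here the path runs in one stage. For the starting geometry the calculation gives a C6-H6 distance of 1.12 Å at the reactant end of the path and an O7-C4 distance of 1.43 Å. The saddle point shows C2-H6 at 1.40 Å and C6-H6 at 1.29 Å and O7-C4 at 1.81 Å at the transition state.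

B: So the hydrogen hangs between two carbons. On which side?

A: By distance, C6-H6 at the transition state, 1.29 Å, is shorter than C2-H6, 1.40 Å.

B: Lengths of unlike bonds are awkward to set side by side. Are there bond orders?

A: Yes; the charges are IAO charges and the bond orders are of Wiberg's kind, in the IAO basis, at B3LYP-D3(BJ)/def2-SVP. For the two breaking bonds, the bond order of C6-H6 at the transition state, 0.53, and that of O7-C4, 0.52, are about the same. The new bond to C2 has a bond order of 0.39 for C2-H6 at the transition state.

B: How far has each one travelled?

A: As the calculation has it, C6-H6 stands at 41% of its change in bond order, and O7-C4 stands at 44% of its change in bond order. For the pair that opens and closes the ring, at the transition state, O7-C4 and C2-H6 are about equally far along. Over the whole set, on average the three forming and breaking bonds stand at 42% of their change in bond order at the transition state, and the calculation gives a synchronicity of 0.98 at the transition state.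

B: Does charge build up on the moving hydrogen?

A: The calculation puts 0.08 e on H6 at the reactant end of the path and 0.08 e on H6 at the transition state.

B: Now the energy. What is the convention?

A: Throughout, energies are given in electronic energy at M06-2X/def2-TZVP//B3LYP-D3(BJ)/def2-SVP in the gas phase, unless something else is named, and a barrier is counted from the minimum at the reactant end of the path. The calculation gives a 52.0 kcal/mol barrier in electronic energy above the minimum at the reactant end of the path at M06-2X/def2-TZVP//B3LYP-D3(BJ)/def2-SVP in the gas phase.

B: Go through the guesses one at a time, then. The climb?

A: On the height, the blind forecast of 42.0 kcal/mol for the barrier in electronic energy above the minimum at the reactant end of the path at M06-2X/def2-TZVP//B3LYP-D3(BJ)/def2-SVP in the gas phase came out 10.0 kcal/mol too low.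

B: The bond that releases the hydrogen?

A: For that length, the blind forecast of 1.40 Å for C6-H6 at the transition state came out 0.11 Å too long, which counts as a hit.

B: The heavy-atom bond?

A: There, the forecast of 1.95 Å for O7-C4 came out 0.14 Å too long, which counts as a hit.

B: And the place of the saddle point?

A: On that, the blind forecast that the transition state would be central holds: the saddle point is central.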